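The bonds to make and break in `CC[C:7](=[O:4])/[CH:8]=[C:5](/C)[O:9][C:2](=O)C1CCC1>>CC/[C:7]([O:4][C:2](=O)C1CCC1)=[CH:8]/[C:5](C)=[O:9]`: O4-C2 forms, O9-C2 breaks. As drawn, from left to right, this step is a 1,5-shift of an acyl group between the two oxygens of an enol ester of a 1,3-dicarbonyl compound.

Reactant, read along the chain: an ethyl group sits on C7, C7 carries O4 as a ketone oxygen, and C7 is bonded to C8. C8 bears one hydrogen and is double-bonded to C5. C5 carries a methyl group and O9. O9 is the enol oxygen, and it is bonded to C2. C2 is the carbonyl carbon of the ester, with its own carbonyl oxygen, which has no label, and a cyclobutyl group. As drawn, C7 and O9 stand on the same side of the C8-C5 double bond. The chain O4, C7, C8, C5, O9 links the two oxygens through three carbons, and C2 hangs on its O9 end.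

What has to happen: O4-C2 forms, so O4 takes the acyl group, and O9-C2 breaks, so O9 gives it up. C2 keeps its carbonyl oxygen and its cyclobutyl group throughout. The chain has to change as well: C7-C8 rises to a double bond, C8-C5 drops to a single bond, C5-O9 rises to a double bond, and O4-C7 drops to a single bond. No hydrogen moves, and the cyclobutyl ring stays as drawn.

New in the product: an ester linkage at O4, a carbon-carbon double bond at C7-C8, and a ketone at C5, with O9 as its oxygen and the methyl group beside it. As drawn, O4 and C5 stand on the same side of the C7-C8 double bond.

Counted from the reactant at its lowest located minimum; in this class one molecule passes through the saddle point; all at B3LYP-D3(BJ)/def2-SVP in the gas phase, the geometries and harmonic frequencies too. Vibrations keep half a quantum each even at absolute zero: the zero-point energy; its change on the way to the saddle point goes into the barrier. A correction of -0.5 kcal/mol leads from 13.0 kcal/mol in electronic energy to 12.5 kcal/mol with zero-point energy. Four in five of 213 counted reactions of the class show a correction from -0.9 kcal/mol to -0.3 kcal/mol, median -0.5 kcal/mol. What to try on a further reaction of the class: take off 0.5 kcal/mol, allow a margin of 0.4 kcal/mol; at least four cases in five stayed inside that. For this reaction the median correction gives 12.5 kcal/mol, the computed barrier 12.5 kcal/mol: a gap of 0.0 kcal/mol, inside the margin.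

How often such an estimate holds was counted on some computed cases of the class; for further cases it may hold less often.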